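A forecaster shown this step sees structures and the changes in bonding, and nothing of the calculation. It is given the reactant `C[Si](C)(C)O[C:8]1=[CH:6][CH2:4][S:7](=O)(=O)[CH2:2]1`, the products `C=CC(=C)O[Si](C)(C)C` and `O=S=O`, the list of bonds that change, the level and the medium. Energies, lengths and charges stay hidden from it.

The reactant is a five-membered cyclic sulfone. S7 carries two oxygens and is bonded to the methylene carbons C2 and C4. C2 is bonded to C8 and C4 to C6. C6 and C8 share the ring double bond, and C8 bears the trimethylsilyloxy group. In the step, C4-S7 and C2-S7 break and sulfur dioxide leaves. C4-C6 rises to a double bond, C8-C2 rises to a double bond and C6-C8 drops to a single bond.

The forecaster reasoned that no new bond would pay for the two breaking bonds, so that the barrier would depend on how well the leaving sulfur fragment and the forming diene could stabilize the partly broken state. The forecaster argued that the oxygen on C8 would act as a donor through the C6-C8 double bond. As C2-S7 stretched, C2 should become one end of a developing allylic system; the forecaster mistook C8 for its other end, but C8 is the middle carbon and the other end is C6. On that mistaken premise, electron density from the oxygen should then ease any partial positive character at C2, though a donor on the middle carbon cannot do so by conjugation. The forecaster also wrongly held that C4 should receive no such help, since its neighbour C6 carries only hydrogen; in fact it is the allylic system developing from C4 that ends at the oxygen-bearing C8. The forecaster concluded that C2-S7 would be the longer of the two breaking bonds at the transition state. The same oxygen should also reduce the barrier relative to the unsubstituted ring, through the supposed allylic help at C2 and through a conjugated diene already partly expressed at the transition state. The forecaster expected the bonds to be partway to full separation and the diene to be partly formed, which would make the transition state central.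

The optimised structure of the reactant has C4-S7 measuring 1.84 Å at the reactant end of the path and C2-S7 measuring 1.84 Å. At the saddle point the calculation places C4-S7 measuring 2.42 Å at the transition state, and the forecast of 2.35 Å for C4-S7 is 0.07 Å shorter than the calculated value and counts as a hit. The bond on the other side of sulfur comes out with C2-S7 measuring 2.08 Å; the forecast of 2.55 Å for C2-S7 is 0.47 Å longer than the calculated value. C4-S7 at the transition state, 2.42 Å, is longer than C2-S7, 2.08 Å. The forecast that C2-S7 would be the longer breaking bond does not hold.

Charges are IAO charges and bond orders are Wiberg bond orders in the IAO basis, at B3LYP-D3(BJ)/def2-SVP. The same saddle point shows a bond order of 0.30 for C4-S7 at the transition state and a bond order of 0.51 for C2-S7. The carbon frame carries a bond order of 1.42 for C4-C6, a bond order of 1.20 for C8-C2 and a bond order of 1.42 for C6-C8. Sulfur itself shows 1.92 e on S7 at the reactant end of the path and 1.53 e on S7 at the transition state. Set against the two ends of the path, C4-S7 has made 60% of its change in bond order, and C2-S7 has made 37% of its change in bond order. At the transition state, C2-S7 is less advanced than C4-S7. The two breaking bonds have made 48% of their change in bond order on average at the transition state, and the blind forecast that the transition state would be central holds: the saddle point is central. Along the path from the ring to the fragments, the path has a single stage.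

The energies remain, and they need a convention: unless something else is named, an energy here is an electronic energy at ωB97M-V/def2-TZVP on geometries from B3LYP-D3(BJ)/def2-SVP in the gas phase, and a barrier is counted from the reactant at its lowest located minimum. For the overall change from the ring to the diene and sulfur dioxide, the calculation yields a reaction energy in electronic energy between the separate, relaxed molecules of the two sides at ωB97M-V/def2-TZVP//B3LYP-D3(BJ)/def2-SVP in the gas phase that comes to 16.7 kcal/mol. The climb to the saddle point comes out as a barrier in electronic energy above the reactant at its lowest located minimum at ωB97M-V/def2-TZVP//B3LYP-D3(BJ)/def2-SVP in the gas phase that comes to 31.3 kcal/mol. The blind forecast of 30.0 kcal/mol for the barrier in electronic energy above the reactant at its lowest located minimum at ωB97M-V/def2-TZVP//B3LYP-D3(BJ)/def2-SVP in the gas phase lies 1.3 kcal/mol under the calculated value and counts as a hit.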